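`CC(C)(C)/[CH:9]=[CH:1]/C(=[OH+])[C:7](Cl)=[CH2:5]`

Begin with what stands on the labelled carbons, since that much needs no calculation. C9 carries a tert-butyl group and one hydrogen, and it is double-bonded to C1. C5 is a methylene end, double-bonded to C7, and C7 also carries a chlorine. Between C1 and C7 stands a carbon with a protonated oxygen, and the formal positive charge is drawn on that oxygen. Written out with its labels, the step is `CC(C)(C)/[CH:9]=[CH:1]/C(=[OH+])[C:7](Cl)=[CH2:5]>>CC(C)(C)[C@H:9]1[CH2:5][C+:7](Cl)C(O)=[CH:1]1`.

The drawing settles the bookkeeping. C5-C9 is the one bond that forms. C5-C7 drops to a single bond, C1-C9 drops to a single bond, the carbon-oxygen bond drops to a single bond, and the bond from C1 to the oxygen-bearing carbon rises to a double bond. The product holds a five-membered carbon ring with a hydroxyl group on it. Its formal positive charge is drawn on C7, beside the chlorine.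

As drawn, from left to right, this step is a Nazarov cyclisation.

The drawing leaves the energies open. How high is the saddle point, and what exactly does "the barrier" mean for it? Does the figure depend on the level of theory? Where does the step end? A sceptic wants the terms fixed before accepting any figure. Energies are given in electronic energy at ωB97M-V/def2-TZVP//B3LYP-D3(BJ)/def2-SVP in the gas phase, unless something else is named, and a barrier is counted from the reactant at its lowest located minimum. On those terms, the calculation finds a barrier in electronic energy above the reactant at its lowest located minimum at ωB97M-V/def2-TZVP//B3LYP-D3(BJ)/def2-SVP in the gas phase that comes to 16.6 kcal/mol.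

That is one figure from one level. What do the same structures yield at the other levels? On the geometries optimised at B3LYP-D3(BJ)/def2-SVP, the saddle point's and those of the minima on both sides, the barrier in electronic energy above the reactant at its lowest located minimum in the gas phase comes to 17.0 kcal/mol at B3LYP-D3(BJ)/def2-SVP, 14.6 kcal/mol at PBE0-D3(BJ)/def2-SVP, 14.2 kcal/mol at PBE0-D3(BJ)/def2-TZVP, 17.1 kcal/mol at ωB97X-D/def2-SVP and 16.6 kcal/mol at ωB97M-V/def2-TZVP.

Five figures call for a common reference, and the natural one is the level that produced the geometries. What does each alternative do against it? Set against B3LYP-D3(BJ)/def2-SVP, PBE0-D3(BJ)/def2-SVP//B3LYP-D3(BJ)/def2-SVP lowers the barrier, counted from the reactant at its lowest located minimum, by 2.4 kcal/mol, both in electronic energy in the gas phase. The same question goes to the larger basis. Set against B3LYP-D3(BJ)/def2-SVP, PBE0-D3(BJ)/def2-TZVP//B3LYP-D3(BJ)/def2-SVP lowers the barrier, counted from the reactant at its lowest located minimum, by 2.8 kcal/mol, both in electronic energy in the gas phase. And the remaining alternative? Set against B3LYP-D3(BJ)/def2-SVP, ωB97X-D/def2-SVP//B3LYP-D3(BJ)/def2-SVP moves the barrier, counted from the reactant at its lowest located minimum, by 0.1 kcal/mol, which counts as about the same, both in electronic energy in the gas phase.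

One question is left: where does the step lead?

The step ends with a reaction energy in electronic energy between the minima at the two ends of the path at ωB97M-V/def2-TZVP//B3LYP-D3(BJ)/def2-SVP in the gas phase that comes to -6.3 kcal/mol. The calculation also shows a reaction energy in electronic energy between the minima at the two ends of the path at B3LYP-D3(BJ)/def2-SVP in the gas phase that comes to -4.7 kcal/mol.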